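What is the barrier of the following step, and how does the quoted number vary with the kind of energy? In the azide `CS(=O)(=O)[N:5]=[N+:6]=[N-:2]`, N5 carries the methanesulfonyl group, N6 is the central nitrogen of the chain, and N2 is the terminal nitrogen, bonded to N6 alone. In the alkyne `CN(C)[C:7]#[C:8]C`, C7 carries the dimethylamino group and C8 carries a methyl group. The whole reaction is `CS(=O)(=O)[N:5]=[N+:6]=[N-:2].CN(C)[C:7]#[C:8]C>>CN(C)[c:7]1[n:5](S(C)(=O)=O)[n:6][n:2][c:8]1C`. As drawn, from left to right, this step is a 1,3-dipolar cycloaddition of an azide to an alkyne. N5-C7 and N2-C8 are the two bonds that form. The sulfonyl group ends up on the ring nitrogen N5, next to the carbon C7 with its dimethylamino group, and the methyl group stays on C8.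

Two things are open. How high is the barrier of this step, and what becomes of that figure as each term is brought in? To begin, what follows is electronic energy at ωB97M-V/def2-TZVP on geometries from B3LYP-D3(BJ)/def2-SVP in the gas phase, with each barrier counted from the complex of the two partners, wherever nothing else is named. The calculation gives the step a barrier of 12.9 kcal/mol at ωB97M-V/def2-TZVP//B3LYP-D3(BJ)/def2-SVP in the gas phase, in electronic energy, above the complex of the two partners.

What does the vibrational zero-point energy do to this figure? With that term included, the step has a barrier of 13.2 kcal/mol at ωB97M-V/def2-TZVP//B3LYP-D3(BJ)/def2-SVP in the gas phase, in electronic energy with zero-point energy, above the complex of the two partners. At B3LYP-D3(BJ)/def2-SVP in the gas phase, electronic energy with zero-point energy in place of electronic energy moves the barrier, counted from the complex of the two partners, by 0.3 kcal/mol: the two values count as about the same.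

The next kind of energy is enthalpy. The enthalpy of activation is the difference in enthalpy between the saddle point and the starting minimum, which is the heat taken up on reaching the saddle point at constant pressure. For this step the climb comes out as a barrier of 12.0 kcal/mol at ωB97M-V/def2-TZVP//B3LYP-D3(BJ)/def2-SVP in the gas phase, in enthalpy, above the complex of the two partners. At B3LYP-D3(BJ)/def2-SVP in the gas phase, enthalpy in place of electronic energy moves the barrier, counted from the complex of the two partners, by 0.9 kcal/mol: the two values count as about the same.

Where does the free energy place the same saddle point? The harmonic treatment yields a barrier of 16.4 kcal/mol at ωB97M-V/def2-TZVP//B3LYP-D3(BJ)/def2-SVP in the gas phase, in free energy (harmonic, 1 atm), above the complex of the two partners. At B3LYP-D3(BJ)/def2-SVP in the gas phase, free energy (harmonic, 1 atm) in place of electronic energy raises the barrier, counted from the complex of the two partners, by 3.5 kcal/mol.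

What happens once the low modes are handled differently? The treatment after Grimme yields a barrier of 15.0 kcal/mol at ωB97M-V/def2-TZVP//B3LYP-D3(BJ)/def2-SVP in the gas phase, in free energy (low modes after Grimme, 1 atm), above the complex of the two partners. At B3LYP-D3(BJ)/def2-SVP in the gas phase, free energy (low modes after Grimme, 1 atm) in place of electronic energy raises the barrier, counted from the complex of the two partners, by 2.1 kcal/mol.

One choice remains, the standard state. In the harmonic treatment, the molar standard state yields a barrier of 16.4 kcal/mol at ωB97M-V/def2-TZVP//B3LYP-D3(BJ)/def2-SVP in the gas phase, in free energy (harmonic, 1 M), above the complex of the two partners. With the low modes after Grimme, the same standard state yields a barrier of 15.0 kcal/mol at ωB97M-V/def2-TZVP//B3LYP-D3(BJ)/def2-SVP in the gas phase, in free energy (low modes after Grimme, 1 M), above the complex of the two partners.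

Where does the step lead? The product `Cc1nnn(S(C)(=O)=O)c1N(C)C` holds a five-membered ring of three nitrogen atoms and two carbon atoms. The step has a reaction energy of -61.0 kcal/mol at ωB97M-V/def2-TZVP//B3LYP-D3(BJ)/def2-SVP in the gas phase, in electronic energy, between the minima at the two ends of the path. The path shows a reaction energy of -59.5 kcal/mol at B3LYP-D3(BJ)/def2-SVP in the gas phase, in electronic energy, between the minima at the two ends of the path.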